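How high is the barrier of the step `C1N(Cc2c(cccc2C)C)CCn2c1cc([c:8]([O-:1])c2)=O.[CH3:5][Br:9]>>n12CCN(Cc3c(cccc3C)C)Cc1cc([c:8](c2)[O:1][CH3:5])=O.[Br-:9]`, and how long are O1-C5 and C5-Br9 at the saddle?

The forecaster pictured O1 attacking C5 from behind, with bromide leaving on the far side in one step. The change drawn is a substitution of halide by an aryloxide. As drawn, the substrate carries the negative charge on O1, which sits on the ring carbon C8. In the bromomethane, C5 is the methyl carbon and is bonded to Br9. Between the two sides of the step, O1-C5 forms and C5-Br9 breaks. In the product, O1 bears the methyl group, and bromide stands apart as the anion.

The forecaster reasoned that O1 would be a stabilised oxide and not a hard alkoxide. It argued that the charge would spread onto the ring carbonyl oxygen and through the conjugated ring, but it was mistaken about the carbonyl, which is cross-conjugated and cannot take the charge of O1 by resonance. In the forecaster's picture, the ring nitrogen should donate electron density, and that should offset the spreading only in part. A moderate nucleophile of this kind should therefore meet a barrier above that of a simple alkoxide. The forecaster reasoned that the charge would have to stay partly on O1 as that oxygen bonds, and it set its estimate with this in view. It reasoned that bromide would be a much weaker base than this oxide. For the transition state it expected a roughly symmetric methyl transfer. C5-Br9 should be stretched beyond its normal length, and O1-C5 should be long beside the bond in the product.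

The origin of the geometries and energies is OrbMol v2 (a neural network potential). For the energies, gas-phase electronic energy is meant, counted from the partners' complex, except where stated. The calculation finds a barrier of 11.8 kcal/mol. The blind guess of 14.0 kcal/mol for the barrier proved 2.2 kcal/mol too high. The barrier is that of a single starting conformer.

Next come the electrons at the saddle point. Charges and Wiberg bond orders stem from GFN2-xTB. The substrate has given up charge at the transition state, and the bromomethane has taken up charge at the saddle point. The optimised saddle point shows an O1-C5 bond order of 0.33 at the transition state, a C5-Br9 bond order of 0.58 and a C8-O1 bond order of 1.35. By these bond orders, the saddle lies earlier than the roughly symmetric transfer that was forecast.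

Now the geometry around C5. On the oxygen side, the computed structures give O1-C5 at 2.04 Å in the transition state, set against an O1-C5 distance of 1.42 Å at the path's end. The blind forecast of 2.02 Å for O1-C5 at the transition state turned out 0.02 Å too short. The bromine side shows a C5-Br9 separation of 1.98 Å at the reactant end of the path and a C5-Br9 distance of 2.30 Å at the saddle point. The forecast of 2.33 Å for C5-Br9 proved 0.03 Å too long. The potential aims to copy ωB97M-V with def2-TZVPD.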